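The bonds to settle in `C[Si:2](C)(C)[C@@H:5]1[CH:1]=[CH:3][CH:4]=[C:9]1c1ncco1>>C[Si:2](C)(C)[C@H:1]1[CH:5]=[C:9](c2ncco2)[CH:4]=[CH:3]1` are these: Si2-C1 forms and Si2-C5 breaks. In the reactant the silyl group stands on C5, which is joined to C1 and to C9, and C9 carries the oxazole ring. The reactant is drawn with double bonds at C1-C3 and C4-C9. In the product silicon stands on C1, with double bonds drawn at C5-C9 and C3-C4. On the ring, then, C1-C3 drops to a single bond, C4-C9 drops to a single bond, C5-C9 rises to a double bond and C3-C4 rises to a double bond.

The step drawn here, read from left to right, is a [1,5]-sigmatropic shift of a silyl group around a cyclopentadiene ring.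

We have the saddle point and the minima on both sides as optimised at B3LYP-D3(BJ)/def2-SVP in gas phase, and every other level on our board is a single point on those geometries. How high does the saddle point stand above the reactant? What energy separates the two sides? And how far does each number differ from level to level?

For the energies, what follows is electronic energy at B3LYP-D3(BJ)/def2-SVP in the gas phase wherever nothing else is named, with each barrier counted from the reactant at its lowest located minimum. The saddle point comes out with a 15.1 kcal/mol barrier in electronic energy above the reactant at its lowest located minimum at B3LYP-D3(BJ)/def2-SVP in the gas phase. The two sides are set apart by a reaction energy of 3.0 kcal/mol in electronic energy between the separate, relaxed molecules of the two sides at B3LYP-D3(BJ)/def2-SVP in the gas phase.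

Now we take the other levels, one functional after another. We begin by keeping the functional of the geometries and changing the basis set. Here the calculation gives a 14.7 kcal/mol barrier in electronic energy above the reactant at its lowest located minimum at B3LYP-D3(BJ)/def2-TZVP//B3LYP-D3(BJ)/def2-SVP in the gas phase, along with a reaction energy of 2.0 kcal/mol in electronic energy between the separate, relaxed molecules of the two sides at B3LYP-D3(BJ)/def2-TZVP//B3LYP-D3(BJ)/def2-SVP in the gas phase. Set against B3LYP-D3(BJ)/def2-SVP, B3LYP-D3(BJ)/def2-TZVP//B3LYP-D3(BJ)/def2-SVP moves the barrier, counted from the reactant at its lowest located minimum, by 0.3 kcal/mol, which counts as about the same, both in electronic energy in the gas phase.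

We turn to the second functional on our board. The saddle point now carries a 12.7 kcal/mol barrier in electronic energy above the reactant at its lowest located minimum at PBE0-D3(BJ)/def2-SVP//B3LYP-D3(BJ)/def2-SVP in the gas phase, and the two sides have a reaction energy of 2.5 kcal/mol in electronic energy between the separate, relaxed molecules of the two sides at PBE0-D3(BJ)/def2-SVP//B3LYP-D3(BJ)/def2-SVP in the gas phase. Set against B3LYP-D3(BJ)/def2-SVP, PBE0-D3(BJ)/def2-SVP//B3LYP-D3(BJ)/def2-SVP lowers the barrier, counted from the reactant at its lowest located minimum, by 2.4 kcal/mol, both in electronic energy in the gas phase.

Then we write up the third functional. On the same structures the step has a 12.1 kcal/mol barrier in electronic energy above the reactant at its lowest located minimum at M06-2X/6-31G(d)//B3LYP-D3(BJ)/def2-SVP in the gas phase and a reaction energy of 1.8 kcal/mol in electronic energy between the separate, relaxed molecules of the two sides at M06-2X/6-31G(d)//B3LYP-D3(BJ)/def2-SVP in the gas phase. Set against B3LYP-D3(BJ)/def2-SVP, M06-2X/6-31G(d)//B3LYP-D3(BJ)/def2-SVP lowers the barrier, counted from the reactant at its lowest located minimum, by 3.0 kcal/mol, both in electronic energy in the gas phase.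

Our last entry keeps that functional and changes the basis set. The step has a 12.2 kcal/mol barrier in electronic energy above the reactant at its lowest located minimum at M06-2X/6-311+G(d,p)//B3LYP-D3(BJ)/def2-SVP in the gas phase and a reaction energy of 1.6 kcal/mol in electronic energy between the separate, relaxed molecules of the two sides at M06-2X/6-311+G(d,p)//B3LYP-D3(BJ)/def2-SVP in the gas phase. Set against B3LYP-D3(BJ)/def2-SVP, M06-2X/6-311+G(d,p)//B3LYP-D3(BJ)/def2-SVP lowers the barrier, counted from the reactant at its lowest located minimum, by 2.9 kcal/mol, both in electronic energy in the gas phase.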